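Student: How far can one get with this rearrangement from the drawn structures alone, and where does the calculation land?

Tutor: Let us go through it with a forecaster who saw only the structures. The forecaster pictured the amino nitrogen swinging back onto the imidate carbon while formaldehyde leaves. The starting molecule is `[H]/N=C(\C)OCN`, and with labels the whole change reads `[H]/N=[C:5](\C)[O:9][CH2:6][NH2:8]>>[O:9]=[CH2:6].[H]/N=[C:5](\C)[NH2:8]`. Read the connectivity off the drawing. C5 carries a methyl group, an imine nitrogen and O9. O9 is joined to the methylene carbon C6, and C6 carries the amino nitrogen N8. On the way to the products C5-N8 forms, C5-O9 breaks and C6-N8 breaks, and the reacting atoms close a ring of four atoms at the transition state.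

As to the height of the barrier, the forecaster reasoned that a small cyclic arrangement with three bonds reorganising at once would be costly. It reasoned that the nucleophilic nitrogen, the electrophilic imidate carbon and an oxygen ready to become a carbonyl should ease the passage. The barrier was expected to stay below that of a purely hydrocarbon shift of the same kind. For the geometry, the forecaster pictured the new bond to N8 as partly made and the old bond from N8 to C6 as stretched to a like degree. The forecaster argued that bond making and bond breaking would be balanced in a cyclic process of this sort, so the transition state should sit centrally on the path.

Now to the computed geometry, bond by bond. In the amidine product the new bond ends as C5-N8 measuring 1.39 Å at the product end of the path. On the way there, the optimised saddle point has C5-N8 measuring 1.68 Å at the transition state. The forecast of 1.95 Å for C5-N8 was 0.27 Å too long. The bond from the methylene carbon to nitrogen starts as C6-N8 measuring 1.44 Å at the reactant end of the path, and the saddle point shows C6-N8 measuring 1.50 Å at the transition state. On this second distance, the forecast of 1.90 Å for C6-N8 was 0.40 Å too long. The third bond of the ring starts as C5-O9 measuring 1.37 Å at the reactant end of the path and reaches C5-O9 measuring 1.74 Å at the transition state.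

Lengths tell one side of the matter, and bond orders tell how far each bond has come. A word on definitions: the bond orders are of Wiberg's kind, in the IAO basis and the charges are IAO charges, at B3LYP-D3(BJ)/def2-SVP. For the new bond, C5-N8 has made 57% of its change in bond order at the transition state, and for the bond to oxygen, C5-O9 has made 51% of its change in bond order. For the bond that releases formaldehyde, C6-N8 has made 13% of its change in bond order. The breaking of C6-N8 thus lags behind the making of C5-N8, so the two are less evenly balanced than the forecaster pictured. Over the set, the three forming and breaking bonds have made 40% of their change in bond order on average. Concerning the place of the saddle point on the path, the blind forecast that the transition state would be central holds: the transition state is central.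

That leaves the energy. For everything that comes now, the level is ωB97M-V/def2-TZVP//B3LYP-D3(BJ)/def2-SVP in the gas phase and the energies are given in electronic energy, unless something else is named; a barrier is counted from the minimum at the reactant end of the path. Between the two ends the calculation finds a 4.7 kcal/mol reaction energy in electronic energy between the minima at the two ends of the path at ωB97M-V/def2-TZVP//B3LYP-D3(BJ)/def2-SVP in the gas phase. The climb to the four-membered saddle point is a barrier in electronic energy above the minimum at the reactant end of the path at ωB97M-V/def2-TZVP//B3LYP-D3(BJ)/def2-SVP in the gas phase that comes to 47.5 kcal/mol. The blind forecast of 37.0 kcal/mol for the barrier in electronic energy above the minimum at the reactant end of the path at ωB97M-V/def2-TZVP//B3LYP-D3(BJ)/def2-SVP in the gas phase was 10.5 kcal/mol too low.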